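`[cH:6]1[c:7](-[c:2]2[cH:4]cc(CCC(O)=O)[n:8]2-[c:3]2ccc(C(=O)N)cc2C)[c:1](N(C)[CH3:10])cc(c1)Cl`

The groups next to the bond C2-C7 set the terms of this case, and the drawing carries them: `[cH:6]1[c:7](-[c:2]2[cH:4]cc(CCC(O)=O)[n:8]2-[c:3]2ccc(C(=O)N)cc2C)[c:1](N(C)[CH3:10])cc(c1)Cl`. OrbMol v2 (a neural network potential) yielded the geometries and energies. Of the four atoms beside the axis, N8 bears an aryl ring, C4 bears a hydrogen, C1 bears a nitrogen substituent and C6 bears a hydrogen. The moving part is the bond C2-C7, which joins the pyrrole ring to the benzene ring whose chlorine stands opposite C7. The aryl ring on N8 has a methyl group on a carbon bonded to C3 and a carboxamide group opposite C3, and a propanoic acid chain sits on the other pyrrole carbon bonded to N8. No bond forms or breaks: this is a biaryl-type turn through the plane. At the transition state N8 faces C6 and C4 faces C1. A second flat form, N8 beside C1, was left out.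

The forecaster, given only the drawing and the motion, took this passage as the easier of the possible ones, each large group meeting a small partner. The aryl ring on N8 stood upright to the pyrrole, the forecaster reasoned, and H6 pressed on the ipso carbon C3 and the face of that ring, a real but thin contact. On the other edge the amino group on C1 met H4, the pyrrole splayed its outer bonds wider than a benzene ring for some relief, and the amino group could swing its methyl groups out of plane, with H10 turning away from H4. The forecaster looked for a slight stretch in C2-C7, opened outer angles and a little bending of the rings, and set the propanoic acid chain aside as remote. The start was pictured as strongly twisted, the chlorinated ring partly stacked against the upright aryl ring, with crowding on both edges outweighing the pull of conjugation towards flatness. The barrier was then built from the small one of a simple aryl pyrrole, with penalties for both edges and the lost stacking added on.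

The calculation traced the turn from start to end. The twist of one ring against the other goes from about 55° in the first minimum to 19° at the transition state and to about 45° in the second minimum. The guess for the twist at the start, 60°, lay about 5° too wide. Where N8 passes C6, C3···H6 closes to 2.28 Å at the saddle point. On the edge where C4 faces C1, the closest contact at the transition state is H4···H10 at 2.27 Å. The potential approximates ωB97M-V with def2-TZVPD. In the first minimum C2-C7 is 1.47 Å, at the saddle point 1.48 Å, in the second minimum 1.47 Å. The angle C2-C7-C6 passes from 118° through 122° at the transition state to 120°. Counting starts at the first minimum, in gas-phase electronic energy, save where noted. The path crosses a saddle point 11.0 kcal/mol above the start in electronic energy. A single starting conformer stands behind the barrier. For the barrier in electronic energy the forecast stood at 10.5 kcal/mol, 0.5 kcal/mol too low. Thermal terms give 11.9 kcal/mol as the free energy of activation at 298 K (low modes after Grimme). Counted from the start, the final form is 2.0 kcal/mol higher in electronic energy. The second minimum then faces a barrier of 9.0 kcal/mol in electronic energy for the way back. In free energy at 298 K the end lies at 3.1 kcal/mol against the start.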